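What stands on the reacting atoms? The step as drawn answers that: `C/[CH:7]=[CH:4]/[CH2:1][O:6]/[CH:5]=[CH:8]/c1ccc(C#N)cc1>>C[C@H:7]([CH:4]=[CH2:1])[C@@H:8](c1ccc(C#N)cc1)[CH:5]=[O:6]`. A para-cyanophenyl group sits on C8, and a methyl group sits on C7. C5 carries a double bond to C8, and O6 links C5 to C1. C4 stands between C1 and C7, with a double bond to C7. Which bonds have to change? C8-C7 forms and O6-C1 breaks. C5-O6 rises to a double bond, and C1-C4 rises to a double bond. C8-C5 drops to a single bond, and C4-C7 drops to a single bond. As drawn, from left to right, this step is a Claisen-type [3,3]-sigmatropic rearrangement of an allyl vinyl or allyl aryl ether, sulfide or amine. The reacting atoms form a ring of six atoms at the saddle point, in a boat shape.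

What might the structures alone suggest before any energy is known? The forecaster reasoned that the boat would place the barrier above that of a chair. It expected the aryl group on C8 to stabilise both the reactant and the transition state, with a net effect that should slightly lower the barrier. The forecaster judged that the methyl group on C7 would hardly change the barrier. For the overall energy, the forecaster reasoned that trading the carbon-oxygen single bond and the enol ether for a carbon-carbon single bond and an aldehyde carbonyl would be strongly favourable. It expected the lost conjugation of the aryl ring and the pair of adjacent stereocentres to make the reaction somewhat less favourable than unsubstituted cases.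

How high is the climb, and from what zero? Unless something else is named, barriers are counted from the reactant at its lowest located minimum and given in electronic energy, in the gas phase, at ωB97M-V/def2-TZVP//B3LYP-D3(BJ)/def2-SVP. On that footing the calculation arrives at a 34.1 kcal/mol barrier above the reactant at its lowest located minimum, in electronic energy at ωB97M-V/def2-TZVP//B3LYP-D3(BJ)/def2-SVP in the gas phase. The blind forecast of 31.0 kcal/mol for the barrier in electronic energy above the reactant at its lowest located minimum at ωB97M-V/def2-TZVP//B3LYP-D3(BJ)/def2-SVP in the gas phase came out 3.1 kcal/mol too low.

How much of that number belongs to the chosen method? Level after level on the same structures (the saddle point and the minima on both sides, from B3LYP-D3(BJ)/def2-SVP), the barrier in electronic energy above the reactant at its lowest located minimum in the gas phase reads 27.2 kcal/mol at B3LYP-D3(BJ)/def2-SVP, 26.2 kcal/mol at B3LYP-D3(BJ)/6-31G(d), 36.6 kcal/mol at M06-2X/6-31G(d), 31.2 kcal/mol at PBE0-D3(BJ)/def2-SVP and 34.1 kcal/mol at ωB97M-V/def2-TZVP. And how far does each method stand from the one that made the geometries? Take them in turn: set against B3LYP-D3(BJ)/def2-SVP, B3LYP-D3(BJ)/6-31G(d)//B3LYP-D3(BJ)/def2-SVP moves the barrier, counted from the reactant at its lowest located minimum, by 1.0 kcal/mol: the two values count as about the same; both barriers are in electronic energy in the gas phase. Next, set against B3LYP-D3(BJ)/def2-SVP, M06-2X/6-31G(d)//B3LYP-D3(BJ)/def2-SVP raises the barrier, counted from the reactant at its lowest located minimum, by 9.4 kcal/mol; both barriers are in electronic energy in the gas phase. Likewise, set against B3LYP-D3(BJ)/def2-SVP, PBE0-D3(BJ)/def2-SVP//B3LYP-D3(BJ)/def2-SVP raises the barrier, counted from the reactant at its lowest located minimum, by 4.0 kcal/mol; both barriers are in electronic energy in the gas phase.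

Where does the step lead? The path ends with a -8.2 kcal/mol reaction energy between the minima at the two ends of the path, in electronic energy at B3LYP-D3(BJ)/def2-SVP in the gas phase. The same two ends also have a -11.6 kcal/mol reaction energy between the minima at the two ends of the path, in electronic energy at ωB97M-V/def2-TZVP//B3LYP-D3(BJ)/def2-SVP in the gas phase. The step also shows a -12.6 kcal/mol reaction energy between the reactant and the product, each at its lowest located minimum, in electronic energy at ωB97M-V/def2-TZVP//B3LYP-D3(BJ)/def2-SVP in the gas phase. The blind forecast of -16.0 kcal/mol for the reaction energy in electronic energy between the reactant and the product, each at its lowest located minimum at ωB97M-V/def2-TZVP//B3LYP-D3(BJ)/def2-SVP in the gas phase came out 3.4 kcal/mol too low.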